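The forecaster could see the two structures, the bonds that change, the level and the medium. It could see no number of the calculation. The step as drawn is `C[C:8](=O)[C@:9]1(C)[CH:1]=[CH:2][C:7](CC#N)=[CH:6]1>>C[C:8](=O)[C@H:1]1[C:9](C)=[CH:6][C:7](CC#N)=[CH:2]1`. The acetyl group starts on C9, a ring carbon that also bears a methyl group, and its carbonyl carbon C8 ends up on the neighbouring ring carbon C1. C8-C9 breaks and C8-C1 forms. In the drawing, C9-C6 and C2-C7 rise to double bonds, while C1-C2 and C7-C6 drop to single bonds. The cyanomethyl group stands on C7 on both sides.

As drawn, from left to right, this step is a [1,5]-sigmatropic shift of an acyl group around a cyclopentadiene ring.

How high should the barrier be? The forecaster reasoned that the carbonyl pi orbital could accept electron density from the diene. It reasoned that the migrating carbon could keep partial bonds to both C9 and C1. It concluded that the barrier should lie below that of a plain alkyl migration.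

How long should the two partial bonds be? The forecaster judged that the methyl group would end up on a more substituted ring double bond. It inferred that the step should be mildly downhill. Both bonds were expected to be long partial bonds, with the forming bond C8-C1 a little longer than the breaking bond C8-C9.

What should the transition state look like? The forecaster pictured a bridged and nearly symmetric structure. It expected a central transition state.

What does the path look like in the calculation? It locates a saddle point with a single imaginary frequency of 494i cm-1, and the path has a single stage. Of the stretching of the two forming and breaking bonds in the imaginary mode, C8-C1 makes up 51%.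

Now the breaking bond. The path opens with C8-C9 measuring 1.56 Å at the reactant end of the path. Then comes C8-C9 measuring 1.94 Å at the transition state. The forecast of 2.08 Å for C8-C9 is 0.14 Å longer than the calculated value and counts as a hit.

The new bond is next. The path closes on C8-C1 measuring 1.55 Å at the product end of the path. The companion figure is C8-C1 measuring 1.94 Å at the transition state. The forecast of 2.22 Å for C8-C1 is 0.28 Å longer than the calculated value. C8-C1 at the transition state, 1.94 Å, and C8-C9, 1.94 Å, are about the same.

How far have the bonds come at the saddle point? Bond orders are Wiberg bond orders in the IAO basis and charges are IAO charges, at B3LYP-D3(BJ)/def2-SVP. The optimised structure has a C8-C9 bond order of 0.40 at the transition state and a C8-C1 bond order of 0.40. Around the ring stand a C9-C6 bond order of 1.31 and a C2-C7 bond order of 1.39. Beside them come a C1-C2 bond order of 1.36 and a C7-C6 bond order of 1.42. C8-C9 has covered 56% of the way to its product bond order, and C8-C1 has covered 42% of the way to its product bond order. The two forming and breaking bonds have made 49% of their change in bond order on average, with a synchronicity of 0.85 at the transition state. The blind forecast that the transition state would be central holds: the transition state is central.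

What remains is the energy. The level is ωB97X-D/def2-SVP//B3LYP-D3(BJ)/def2-SVP in the gas phase and the energies are given in electronic energy with zero-point energy, unless something else is named; a barrier is counted from the reactant at its lowest located minimum. The step as drawn has a reaction energy of -3.3 kcal/mol in electronic energy with zero-point energy between the separate, relaxed molecules of the two sides at ωB97X-D/def2-SVP//B3LYP-D3(BJ)/def2-SVP in the gas phase. For the climb itself, the barrier in electronic energy with zero-point energy above the reactant at its lowest located minimum in the gas phase, always with the saddle point and the minima on both sides as optimised at B3LYP-D3(BJ)/def2-SVP, comes to 17.9 kcal/mol at B3LYP-D3(BJ)/def2-SVP, 16.9 kcal/mol at PBE0-D3(BJ)/def2-TZVP, 20.9 kcal/mol at ωB97M-V/def2-TZVP, 20.7 kcal/mol at ωB97X-D/6-311+G(d,p) and 20.3 kcal/mol at ωB97X-D/def2-SVP. The blind forecast of 22.0 kcal/mol for the barrier in electronic energy with zero-point energy above the reactant at its lowest located minimum at ωB97X-D/def2-SVP//B3LYP-D3(BJ)/def2-SVP in the gas phase lies 1.7 kcal/mol over the calculated value and counts as a hit.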